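Groups at the reacting atoms first, as drawn in `CN1[CH2:5][C:3](c2ccc(F)cc2)=[C:9](C)[CH2:1]1>>Cn1[cH:5][c:3](-c2ccc(F)cc2)[c:9](C)[cH:1]1.[H][H]`. The five-membered ring of the reactant holds the nitrogen, C5, C3, C9 and C1. The nitrogen carries a methyl group and is bonded to both C5 and C1. C5 and C1 are the two methylene carbons of the ring. Each bears two hydrogens, and one of each pair is named here after its carbon: H5 on C5, H1 on C1. Neither of these carbons bears a substituent outside the ring. Next to C5 stands C3, which bears a para-fluorophenyl group. Next to C1 stands C9, which bears a methyl group. C3 and C9 share the one double bond of the five-membered ring, and the reactant is a dihydropyrrole.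

The step drawn here, read from left to right, is a loss of dihydrogen from a five-membered ring (a 1,4-elimination across the ring).

Two carbon-hydrogen bonds are lost: H5-C5 breaks, and C1-H1 breaks. The two named hydrogens are joined by the one new sigma bond of the step, H5-H1, and they leave as dihydrogen, `[H][H]`. Inside the ring, three carbon-carbon bonds change. C5-C3 gains double-bond character. C9-C1 gains double-bond character. C3-C9 drops to a single bond. The product, `C[c:9]1[cH:1]n(C)[cH:5][c:3]1-c1ccc(F)cc1`, is a pyrrole in which C5 and C1 each bear one hydrogen, while the methyl group on the nitrogen, the para-fluorophenyl group on C3 and the methyl group on C9 all stay in place.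

Counted from the reactant at its lowest located minimum: electronic energies, gas phase, geometries from B3LYP-D3(BJ)/def2-SVP throughout. Between B3LYP/def2-SVP and B3LYP-D3(BJ)/def2-SVP this step's barrier moves by -1.5 kcal/mol: from 47.3 kcal/mol to 45.8 kcal/mol. That move has a median of -1.5 kcal/mol in its class (149 steps computed alike) and runs from -2.1 kcal/mol to -0.9 kcal/mol in eight of ten: this step lies inside that span. The barrier at B3LYP/def2-SVP with the class's median added came within 0.6 kcal/mol of the barrier at B3LYP-D3(BJ)/def2-SVP in eight of ten or more of these steps: allow for as much on a next step of the class. Held against this step: the sum, 45.8 kcal/mol, lies 0.0 kcal/mol from the barrier at B3LYP-D3(BJ)/def2-SVP, 45.8 kcal/mol: inside the allowance.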